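Look at what sits on the reacting atoms. In `COC(=O)[c:8]1[cH:4][cH:1][cH:6]oc1=O`, C8 carries the ester group and stands right beside the lactone carbonyl, while C6 carries a hydrogen and stands next to the ring oxygen. In `[CH2:5]=[CH:2]C1CC1`, C2 carries the cyclopropyl ring and C5 is a plain methylene end. The labelled step is `COC(=O)[c:8]1c(=O)o[cH:6][cH:1][cH:4]1.C1CC1[CH:2]=[CH2:5]>>COC(=O)[C@:8]12C(=O)O[C@H:6]([CH:1]=[CH:4]1)[CH2:5][C@@H:2]2C1CC1`. As drawn, from left to right, this step is a Diels-Alder reaction of a 2-pyrone with an alkene. Two bonds form, C8-C2 and C6-C5, and they lead to the adduct `COC(=O)[C@:8]12[CH:4]=[CH:1][C@H:6]([CH2:5][C@@H:2]1C1CC1)OC2=O`. In that drawing C4-C1 rises to a double bond, C2-C5 drops to a single bond, and C8 ends up with four carbon neighbours.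

The forecaster judged pyrones to be sluggish dienes and the alkene to lack activation. It guessed a barrier from those two points. The forecaster reasoned that C6 should be the electrophilic end of the ring and that C5 should be the better nucleophilic partner. It thought that C8 would be the harder site to reach, since it becomes quaternary beside the ester group and the lactone carbonyl. It expected the C6-C5 bond to run ahead and the C8-C2 bond to close later on the same descent. It expected both forming bonds to be moderately stretched at the transition state, which would make that point central. It pictured a single saddle with no intermediate along the way, so the path should run in one stage.

Now to the calculation. In what follows, energies are given in electronic energy at B3LYP-D3(BJ)/def2-SVP in the gas phase, unless something else is named, and a barrier is counted from the complex of the two partners. Likewise, the bond orders are of Wiberg's kind, in the IAO basis. The atoms to watch are the pairs C8 and C2, and C6 and C5: 26% into the stretch of the path in which the bonds change, the electronic energy at B3LYP-D3(BJ)/def2-SVP in the gas phase stands at 18.0 kcal/mol above the complex of the two partners; C8-C2 is 2.60 Å long (bond order 0.12), C6-C5 is 2.26 Å long (0.22).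

Where does the transition state lie? The transition state comes at 42% of the stretch of the path in which the bonds change. The blind forecast that the transition state would be central does not hold: judged by how far the bond changes have come at the transition state, 38% on average (under 40% early, over 60% late), the transition state is early; the per cent of the stretch says where it lies on the way, which is another measure.

The height of that saddle comes out as a 24.3 kcal/mol barrier in electronic energy above the complex of the two partners at ωB97M-V/def2-TZVP//B3LYP-D3(BJ)/def2-SVP in the gas phase. The path itself carries a 21.6 kcal/mol barrier in electronic energy above the complex of the two partners at B3LYP-D3(BJ)/def2-SVP in the gas phase. The blind forecast of 24.0 kcal/mol for the barrier in electronic energy above the complex of the two partners at B3LYP-D3(BJ)/def2-SVP in the gas phase lies 2.4 kcal/mol over the calculated value.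

Do the two new bonds change together or one after the other? C6-C5 is further along than C8-C2 at the transition state. C6-C5 is half changed at 42% of the stretch of the path in which the bonds change, and C8-C2 is half changed at 60% of that stretch. The blind forecast that C6-C5 would change before C8-C2 along the path has the numbers leaning in its favour: they put C6-C5 ahead, though not by enough on every measure for a firm call. The shape of the path: the forecast that the path would run in one stage holds: the path has a single stage.

Back to the lengths of C8-C2 and C6-C5: 96% into the stretch of the path in which the bonds change, the electronic energy at B3LYP-D3(BJ)/def2-SVP in the gas phase stands at 6.8 kcal/mol below the complex of the two partners; C8-C2 is 1.82 Å long (bond order 0.81), C6-C5 is 1.55 Å long (0.97). At 96% of that stretch the path is not yet at its end: the energy there lies 11.1 kcal/mol above the minimum at the product end of the path. The calculation gives a reaction energy of -17.9 kcal/mol in electronic energy between the minima at the two ends of the path at B3LYP-D3(BJ)/def2-SVP in the gas phase. B3LYP-D3(BJ)/def2-SVP puts this step's reaction energy too high: on the same geometries ωB97M-V/def2-TZVP gives -25.3 kcal/mol.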